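`[N-:3]=[N+:4]=[O:7].O=C1C=CC(=O)N1C[CH:6]=[CH2:1]`

You have two bonds to make here, O7-C1 and N3-C6, and the reaction as drawn is `[N-:3]=[N+:4]=[O:7].O=C1C=CC(=O)N1C[CH:6]=[CH2:1]>>O=C1C=CC(=O)N1C[C@@H:6]1[N:3]=[N:4][O:7][CH2:1]1`. The step drawn here, read from left to right, is a 1,3-dipolar cycloaddition of nitrous oxide to an alkene. What does each molecule bring? Nitrous oxide, `[N-:3]=[N+:4]=[O:7]`, is a chain of three atoms, N3, N4 and O7, drawn with the double bonds N3-N4 and O7-N4, a negative formal charge on N3 and a positive formal charge on N4. The other molecule, `[CH2:1]=[CH:6]CN1C(=O)C=CC1=O`, carries an allyl group on the nitrogen of a five-membered imide ring. Its reacting double bond is C1-C6: C1 is a methylene end, and C6 bears one hydrogen and the methylene group joined to the imide nitrogen. Which end of the chain goes to which carbon? O7 joins C1, and N3 joins C6. C1-C6 drops to a single bond, and O7-N4 drops to a single bond as well. What is new in the product, `O=C1C=CC(=O)N1C[C@H:6]1[CH2:1][O:7][N:4]=[N:3]1`? It has a five-membered ring with no formal charge on N3 or N4, and C6 is now a stereocentre. On geometries from B3LYP-D3(BJ)/def2-SVP throughout: electronic energies in the gas phase, with barriers from the separated molecules. -5.6 kcal/mol: by so much this step's barrier moves from B3LYP/def2-SVP, 29.1 kcal/mol, to B3LYP-D3(BJ)/def2-SVP, 23.5 kcal/mol. That move has a median of -5.7 kcal/mol in its class (79 steps computed alike) and runs from -6.5 kcal/mol to -4.7 kcal/mol in eight of ten: this step lies inside that span. The barrier at B3LYP-D3(BJ)/def2-SVP of a next step computed alike is estimated by its barrier at B3LYP/def2-SVP with the class's median added, give or take 1.0 kcal/mol: of the steps counted, eight of ten or more bear that out. With nothing added this step's barriers at B3LYP/def2-SVP and at B3LYP-D3(BJ)/def2-SVP lie 5.6 kcal/mol apart; with the median added the sum reads 23.4 kcal/mol and misses by 0.1 kcal/mol: within the allowance. This step is one of the 79 steps counted.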